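`Fc1ccccc1[C:7]#[N+:2][S-:4].C/[CH:3]=[CH:5]\C=O`

Note to self, start from the drawing. On the left-hand molecule, C7 carries an ortho-fluorophenyl ring and a triple bond to N2, and N2 is bonded to S4, with a formal plus on N2 and a formal minus on S4. On the right-hand molecule, C3 and C5 are the two alkene carbons: C3 carries a methyl group, C5 carries an aldehyde group. The full step as drawn: `Fc1ccccc1[C:7]#[N+:2][S-:4].C/[CH:3]=[CH:5]\C=O>>C[C@@H:3]1[S:4][N:2]=[C:7](c2ccccc2F)[C@@H:5]1C=O`

As drawn, from left to right, this step is a 1,3-dipolar cycloaddition of a nitrile sulfide to an alkene.

Two bonds form, C7-C5 and S4-C3. C7-N2 is drawn triple on the left and double on the right. C5-C3 drops to a single bond. The new ring has five members, with sulfur and nitrogen bonded to each other. Reading the product, the methyl-bearing C3 is bonded to S4, the aldehyde-bearing C5 is bonded to C7, and C7 still holds the aryl ring. N2 now sits between S4 and C7 in the ring, and the formal charges are gone. The fluorine, the methyl group and the aldehyde group keep their bonds as drawn.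

Now the path, from the reactant end. Convention for everything below: unless something else is named, an energy here is an electronic energy at B3LYP-D3(BJ)/def2-SVP in the gas phase, and a barrier is counted from the complex of the two partners. Bond orders are Wiberg bond orders in the IAO basis. The distances to keep an eye on are C7-C5 and S4-C3, the two new bonds. 3% into the stretch of the path in which the bonds change, the electronic energy at B3LYP-D3(BJ)/def2-SVP in the gas phase stands at 5.7 kcal/mol above the complex of the two partners; C7-C5 is 2.83 Å long (bond order 0.03), S4-C3 is 2.91 Å long (0.09).

Where on the stretch does the transition state lie? The transition state lies at 46% of the stretch of the path in which the bonds change. Judged by how far the bond changes have come, the transition state is early.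

How high is the climb to it? The calculation puts this at a 12.9 kcal/mol barrier in electronic energy above the complex of the two partners at B3LYP-D3(BJ)/def2-SVP in the gas phase. Beside it stands a 13.8 kcal/mol barrier in electronic energy above the complex of the two partners at ωB97M-V/def2-TZVP//B3LYP-D3(BJ)/def2-SVP in the gas phase.

How many stages does the path have? The path runs in one stage.

At what point of the stretch does each new bond get through the middle of its change? C7-C5 reaches half of its change at 61% of the stretch of the path in which the bonds change, and S4-C3 reaches half of its change at 55% of that stretch.

Then look at C7-C5 and S4-C3 once more. 74% into the stretch of the path in which the bonds change, the electronic energy at B3LYP-D3(BJ)/def2-SVP in the gas phase stands at 2.5 kcal/mol above the complex of the two partners; C7-C5 is 1.95 Å long (bond order 0.67), S4-C3 is 2.24 Å long (0.72).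

The point at 74% of that stretch is not the path's end: its energy stands 27.8 kcal/mol above the minimum at the product end of the path. For the step as a whole, the calculation gives a reaction energy of -25.3 kcal/mol in electronic energy between the minima at the two ends of the path at B3LYP-D3(BJ)/def2-SVP in the gas phase. With the geometries unchanged, a better level, ωB97M-V/def2-TZVP, gives this step a reaction energy of -37.9 kcal/mol.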